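`[CH:8]#[N+:1][O-:7].C[C:9](c1ncco1)=[S:5]`

The ring of atoms in which the bonds change has five members, C8, N1, O7, C9 and S5, and the reaction as drawn is `[CH:8]#[N+:1][O-:7].C[C:9](c1ncco1)=[S:5]>>C[C@@:9]1(c2ncco2)[O:7][N:1]=[CH:8][S:5]1`. The step drawn here, read from left to right, is a 1,3-dipolar cycloaddition of a nitrile oxide to a thiocarbonyl group. Two molecules stand on the left. The nitrile oxide `[CH:8]#[N+:1][O-:7]` carries one hydrogen on C8, which is triply bonded to N1; N1 bears a positive formal charge, and O7, singly bonded to N1, bears a negative one. The thiocarbonyl compound `C[C:9](=[S:5])c1ncco1` has a double bond between C9 and S5, and C9 also bears a methyl group and an oxazole ring, attached through the ring carbon that lies between the oxazole oxygen and nitrogen. One molecule stands on the right: `C[C@@:9]1(c2ncco2)[O:7][N:1]=[CH:8][S:5]1`, a neutral five-membered ring with the atoms in the sequence C9, O7, N1, C8, S5. Two bonds form. The new bond C8-S5 joins the carbon of the nitrile oxide to the sulfur of the thiocarbonyl group, and the new bond O7-C9 joins the oxygen of the nitrile oxide to the thiocarbonyl carbon. C8-N1 drops to a double bond, and S5-C9 drops to a single bond. The formal charges on N1 and O7 are gone from the product. C9 carries four different groups in the product and is a stereocentre, drawn as one enantiomer. A reaction energy here is the product side's energy less the reactant side's, taken between the separate, relaxed molecules of the two sides; the class is one in which two molecules become one; the geometries, the harmonic frequencies and the energies all come from one level, B3LYP-D3(BJ)/def2-SVP in the gas phase. This step has an electronic reaction energy of -35.1 kcal/mol; with zero-point energy it stands at -31.3 kcal/mol: a correction of +3.8 kcal/mol. Every vibration keeps some energy even at absolute zero, its zero-point energy; two molecules end as one, so free motion has turned into further vibrations, and the product side holds more zero-point energy. Over all 22,029 computed steps in which two molecules become one, whatever their class, none larger than 28 non-hydrogen atoms, the corrections have their median at +4.5 kcal/mol; +3.4 kcal/mol to +5.6 kcal/mol holds four in five; for a step whose class is not counted, that gives: electronic reaction energy plus 4.5 kcal/mol, margin 1.1 kcal/mol. That margin comes from the classes counted, most of them cycloadditions, and holds less often outside them. In this class by itself 71 steps are counted: a median correction of +3.1 kcal/mol, with four in five from +2.5 kcal/mol to +4.1 kcal/mol; this step lies inside that range. The finer rule puts the reaction energy with zero-point energy of a further step of the class at its electronic reaction energy plus 3.1 kcal/mol, margin 1.0 kcal/mol, that range's farthest reach from its median; both margins are on the correction between the two kinds of energy, neither on the level's own error. Here the rule by the count of molecules yields -30.6 kcal/mol and the calculation -31.3 kcal/mol: a gap of 0.7 kcal/mol, inside that rule's margin of 1.1 kcal/mol. By the class's median, -35.1 kcal/mol plus 3.1 kcal/mol, the estimate for this step is -32.0 kcal/mol: a gap of 0.7 kcal/mol to the computed -31.3 kcal/mol, inside the class's margin of 1.0 kcal/mol; the two estimates are equally close. With the geometries unchanged, a better level, ωB97M-V/def2-TZVP, gives this step an electronic reaction energy of -43.5 kcal/mol.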